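I start with the drawing. `NC(=NC(c1nc(Cl)c(NC[CH:2]=[CH2:6])nc1N)=O)N.[N+:5]([O-:4])#[C:8]c1ccc(cc1)F>>O=C(c1c(N)nc(c(n1)Cl)NC[C@H:2]1[O:4][N:5]=[C:8](c2ccc(F)cc2)[CH2:6]1)N=C(N)N`. On the left I see two molecules. The substrate has a six-membered ring with two ring nitrogens. That ring bears a chlorine, an amino group, a carbonyl group joined to a guanidine unit, and an amine nitrogen with an allyl chain. C2 and C6 are the two alkene carbons of that chain, and C6 is the terminal one. The fluorophenyl nitrile oxide has the unit C8, N5, O4. C8 carries the fluorophenyl ring, N5 has a positive formal charge and O4 a negative one. On the right I see one molecule. The product holds a new five-membered ring. Two bonds form: C6-C8 and C2-O4. In the product C8 and N5 are joined by a double bond, and C2-C6 has dropped from a double to a single bond. I commit to that reading and move on.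

As drawn, the step is a cycloaddition of a nitrile oxide to a terminal alkene.

Next I follow a forecast, made before any number existed. The forecaster had the structures, the bonds that change, the method and what was asked, but no number. The forecaster reasoned that the side chain would act as a plain alkene. It reasoned that the methylene spacer would isolate the alkene from the ring. The forecaster argued that C6 would overlap well with C8. The forecaster expected C6-C8 to be shorter than C2-O4 in the transition structure. It reasoned that oxygen would form its bond later. The forecaster guessed one length for each forming bond.

The barrier comes next in that reasoning. The forecaster reasoned from simple nitrile oxides with ethylene. It thought the alkyl group on the alkene should lower that barrier a little. The forecaster expected the fluorophenyl group to do the same through conjugation with the dipole. It assumed that attraction from the large substrate would lower the barrier further. The forecaster guessed one barrier from those effects.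

Now I turn to the calculation.

Both geometries and energies come from a neural network potential named OrbMol v2. The potential imitates ωB97M-V with def2-TZVPD. Geometries and energies both carry a correction from a small network taught on related steps at the potential's target DFT level.

Values are gas-phase electronic energy, measured from the separated molecules.

The calculation returns a 4.5 kcal/mol barrier. The blind forecast of 10.0 kcal/mol for the barrier lay 5.5 kcal/mol too high. For the whole step I note an energy change of -59.7 kcal/mol between the separated, relaxed molecules of both sides. One starting conformer stands behind the barrier.

Now the bonds. GFN2-xTB provided the Wiberg bond orders and the charges. At the saddle point I read a C6-C8 bond order of 0.27 at the saddle and a C2-O4 bond order of 0.18. The alkene and the dipole come next, with a C6-C2 bond order of 1.70, a C8-N5 bond order of 2.05 and an N5-O4 bond order of 1.37.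

Lengths are my last question. The product gives me the reference, with C6-C8 measuring 1.51 Å at the path's product end and C2-O4 measuring 1.44 Å at the product end. On the carbon-carbon side, the saddle point has C6-C8 of length 2.16 Å at the transition state. The forecast of 2.25 Å for C6-C8 lay 0.09 Å too long. I check the oxygen side and find C2-O4 at 2.32 Å at the transition state. The guess of 2.42 Å for C2-O4 lay 0.10 Å too long.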